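Start with what sits next to the reacting atoms, and read it off the drawing: `[BH3-:5][NH3+:7].Fc1ccc([C:3](C2CC2)=[O:4])cc1>>[BH2:5][NH2:7].Fc1ccc([C@H:3](C2CC2)[OH:4])cc1`. The step drawn here, read from left to right, is a transfer of two hydrogens from an amine borane to a carbonyl group. What does the left side hold? You have a boron, B5, bonded to a nitrogen, N7. B5 carries three hydrogens, among them H5, and a formal negative charge; N7 carries three hydrogens, among them H7, and a formal positive charge. And the second molecule? It is a ketone: C3 is double-bonded to O4 and carries a cyclopropyl group and a para-fluorophenyl group. Which bonds change? H5 leaves B5 and passes to C3, so B5-H5 breaks and H5-C3 forms. H7 leaves N7 and passes to O4, so H7-N7 breaks and H7-O4 forms. C3-O4 drops to a single bond, and you now have an alcohol, with O4 as its hydroxyl oxygen. C3 holds four different groups, and the drawing gives it a defined configuration. On the right, B5 and N7 each carry two hydrogens, and both are uncharged as drawn.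

Barriers are heights above the separated molecules; the geometries are those optimised in the gas phase, and a solvent model enters by single-point energies on them; the level is B3LYP-D3(BJ)/def2-SVP throughout, and the kind of energy is electronic. The barrier of this step is 3.7 kcal/mol in the gas phase, 13.6 kcal/mol in a conductor-like polarizable continuum model of acetonitrile; the shift with the change of medium is +9.9 kcal/mol. With 62 steps of this class counted, the same change of medium shifts the barrier by +9.6 kcal/mol in the median, and by +8.3 kcal/mol to +10.7 kcal/mol in eight of ten; this step is one of the counted; it lies within that span. For a further step that belongs to this class, its barrier in the gas phase plus 9.6 kcal/mol stands for the one in the conductor-like model of acetonitrile, in most cases within 1.3 kcal/mol (so far does the span reach from its median); what the margin covers is the shift's spread among the counted steps, not a model's error. For the step at hand, 3.7 kcal/mol plus 9.6 kcal/mol gives 13.3 kcal/mol, while the conductor-like model of acetonitrile gives 13.6 kcal/mol, a distance of 0.3 kcal/mol, inside the margin; had nothing been added, 9.9 kcal/mol would lie between the two.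

How often such an estimate holds was counted on some computed cases of the class; for further cases it may hold less often.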